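Here on the board is all we have to go on: `[CH:2]#[N+:8][S-:6].C[C:5](C)=[CH:3]c1c(F)c(F)c(F)c(F)c1F>>C[C:5]1(C)[S:6][N:8]=[CH:2][C@@H:3]1c1c(F)c(F)c(F)c(F)c1F`. The forecaster reasoned that a large, soft and polarizable sulfur end could reach C5 from far away. Let us read the drawing slowly before we follow that thought any further. As drawn, from left to right, this step is a 1,3-dipolar cycloaddition of a nitrile sulfide to an alkene. Partner A is `[CH:2]#[N+:8][S-:6]`, which bears C2, S6 and N8, and partner B is `C[C:5](C)=[CH:3]c1c(F)c(F)c(F)c(F)c1F`, which bears C3 and C5. On the alkene, C5 bears two methyl groups, while C3 bears a hydrogen and the pentafluorophenyl ring. In the dipole, N8 stands between C2 and S6, and C2 bears a hydrogen. Two bonds form, C2-C3 and S6-C5, and the product is a five-membered ring. In that ring C3-C5 drops to a single bond, and N8 is joined to C2 by a double bond.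

Now we go back to the forecaster's reasoning. The forecaster expected the pentafluorophenyl group to pull electron density out of the alkene. It reasoned that C3 would then be the carbon attacked by the carbon end of the dipole, mistaking that end for the nucleophilic one, which in a nitrile sulfide is the sulfur, and mistaking C3 for the electrophilic carbon, though an acceptor ring on C3 would give that role to C5. The forecaster concluded that C2-C3 should be moderately advanced at the transition state. S6-C5 was expected to be intrinsically long and only weakly developed at that point.

For the barrier, we would follow three separate lines of thought. The forecaster reasoned that lowered frontier orbitals on the alkene should help the interaction with the dipole. It expected a cost in forming the quaternary ring carbon. It also assumed that a cyclic transition state would carry an entropic penalty, even from a complex that has already formed. The forecaster judged that these effects would balance out into one figure for the climb from the complex. Both forming bonds were expected to stay well longer than their final values. The alkene was expected to be only modestly pyramidalized. The forecaster concluded that the transition state should lie on the early side of the path.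

Now we open the calculation and go straight to the saddle point. Between the carbon ends it has a C2-C3 distance of 2.23 Å at the transition state; the forecast of 2.15 Å for C2-C3 was 0.08 Å too short, which counts as a hit. We turn to the sulfur end, where the optimised structure has an S6-C5 distance of 2.83 Å. The forecast of 2.55 Å for S6-C5 was 0.28 Å too short. The closed ring has a C2-C3 distance of 1.52 Å at the product end of the path and an S6-C5 distance of 1.88 Å.

Lengths are one measure, and we can also count electrons between the atoms. Charges are IAO charges and bond orders are Wiberg bond orders in the IAO basis, at B3LYP-D3(BJ)/def2-SVP. The saddle point carries a C2-C3 bond order of 0.28 at the transition state and an S6-C5 bond order of 0.23. The two old multiple bonds stand at a C2-N8 bond order of 2.24 and a C3-C5 bond order of 1.54. How much of the change has happened by this point? C2-C3 has made 29% of its change in bond order, and S6-C5 has made 25% of its change in bond order. The two forming bonds have made 27% of their change in bond order on average, with a synchronicity of 0.93 at the transition state. At the transition state, C2-C3 and S6-C5 are about equally far along. The blind forecast that the transition state would be early holds: the saddle point is early. The path has a single stage.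

Now we write the energies on the board. What follows is free energy (harmonic, 1 atm) at ωB97M-V/def2-TZVP on geometries from B3LYP-D3(BJ)/def2-SVP in the gas phase wherever nothing else is named, with each barrier counted from the complex of the two partners. We begin with the orbitals of the two partners, where the gap from the HOMO of partner A to the LUMO of partner B at B3LYP-D3(BJ)/def2-SVP, 4.9 eV, is smaller than the gap from the HOMO of partner B to the LUMO of partner A at B3LYP-D3(BJ)/def2-SVP, 6.0 eV. Next comes the price each partner pays to reach its shape at the saddle point: the electronic distortion energy of partner B at B3LYP-D3(BJ)/def2-SVP in the gas phase, 8.3 kcal/mol, is smaller than that of partner A, 13.6 kcal/mol. The 13.6 kcal/mol of electronic energy to distort partner A, the 8.3 kcal/mol of electronic energy to distort partner B and the electronic interaction energy of -15.9 kcal/mol between them add up to the barrier of 6.0 kcal/mol in electronic energy above the separated molecules at B3LYP-D3(BJ)/def2-SVP in the gas phase. At the far end of the path we find a -35.4 kcal/mol reaction energy in free energy (harmonic, 1 atm) between the minima at the two ends of the path at ωB97M-V/def2-TZVP//B3LYP-D3(BJ)/def2-SVP in the gas phase. The climb from the complex comes out as a 19.9 kcal/mol barrier in free energy (harmonic, 1 atm) above the complex of the two partners at ωB97M-V/def2-TZVP//B3LYP-D3(BJ)/def2-SVP in the gas phase. The blind forecast of 21.0 kcal/mol for the barrier in free energy (harmonic, 1 atm) above the complex of the two partners at ωB97M-V/def2-TZVP//B3LYP-D3(BJ)/def2-SVP in the gas phase was 1.1 kcal/mol too high, which counts as a hit.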